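`C1CC1[N+:3](=[CH2:4])[O-:7].C[C:2](C)=[CH:1]C(F)(F)F`

The question: what does exchanging the trifluoromethyl group on C1 for a trifluoroacetyl group do to the barrier and the transition state of this nitrone cycloaddition?

In the reaction as drawn, `C1CC1[N+:3](=[CH2:4])[O-:7].C[C:2](C)=[CH:1]C(F)(F)F>>C[C:2]1(C)[CH2:4][N:3](C2CC2)[O:7][C@H:1]1C(F)(F)F`, N3 carries a cyclopropyl ring and joins the methylene end C4 to the oxygen O7, C2 carries two methyl groups, and C1 carries one hydrogen and the trifluoromethyl group. The other member has the alkene `C[C:2](C)=[CH:1]C(=O)C(F)(F)F`, with the trifluoroacetyl group on C1. Two bonds form, C4-C2 and O7-C1, and a ring of five atoms closes. C2-C1 drops to a single bond, and C4-N3 drops to a single bond. The varied group stands on an atom that gains a bond, next to C2, the other alkene carbon that gains one.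

The forecaster reasoned that the nitrone would add fastest to an alkene with a lowered, conjugated accepting orbital. The forecaster argued that the carbonyl of the trifluoroacetyl group would be conjugated with the alkene and would lower that orbital strongly. The forecaster thought that the trifluoromethyl group would offer no conjugation and would lower that orbital less. The forecaster expected the trifluoroacetyl member to have the lower barrier and guessed a size for the gap.

Unless the sentence names something else, read every energy as electronic energy at ωB97M-V/def2-TZVP on geometries from B3LYP-D3(BJ)/def2-SVP in the gas phase and every barrier as measured from the separated molecules. The blind forecast that the trifluoroacetyl member would have the lower barrier holds: the barrier in electronic energy above the separated molecules at ωB97M-V/def2-TZVP//B3LYP-D3(BJ)/def2-SVP in the gas phase for the trifluoroacetyl member, 11.7 kcal/mol, is lower than that for the trifluoromethyl member, 15.0 kcal/mol. On the size of the gap, the blind forecast of 4.0 kcal/mol for the gap by which the trifluoroacetyl member would lie below the other, both barriers taken in electronic energy above the separated molecules at ωB97M-V/def2-TZVP//B3LYP-D3(BJ)/def2-SVP in the gas phase, came out 0.7 kcal/mol too large, which counts as a hit. Read from one member to the other in the calculation, the barrier in electronic energy above the separated molecules at ωB97M-V/def2-TZVP//B3LYP-D3(BJ)/def2-SVP in the gas phase of the trifluoroacetyl member lies 3.3 kcal/mol below that of the trifluoromethyl member.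

For the transition states, the charges are IAO charges and the bond orders are of Wiberg's kind, in the IAO basis, at B3LYP-D3(BJ)/def2-SVP. The varied group stands on C1, and the bond closing there is O7-C1. In the optimised structures, O7-C1 at the transition state of the trifluoroacetyl member, 2.47 Å, is longer than that bond at the transition state of the trifluoromethyl member, 2.13 Å. The neighbouring carbon is C2, whose partner is the methylene end C4. At that end of the dipole, C4-C2 at the transition state of the trifluoromethyl member, 2.05 Å, is longer than that bond at the transition state of the trifluoroacetyl member, 1.93 Å. Within a single member, the two bonds can be set against each other. At the transition state of the trifluoroacetyl member, C4-C2 is further along than O7-C1. As for the position of each transition state on the path, the transition state of the trifluoromethyl member is central, and the transition state of the trifluoroacetyl member is early.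

Where the step ends is the next question. The calculation finds that the reaction energy in electronic energy between the separate, relaxed molecules of the two sides at ωB97M-V/def2-TZVP//B3LYP-D3(BJ)/def2-SVP in the gas phase for the trifluoroacetyl member, -28.8 kcal/mol, is higher than that for the trifluoromethyl member, -33.1 kcal/mol. One further comparison of the two barriers belongs here. The barrier in electronic energy above the separated molecules at B3LYP-D3(BJ)/def2-SVP in the gas phase for the trifluoroacetyl member, 5.1 kcal/mol, is lower than that for the trifluoromethyl member, 9.0 kcal/mol.

The charges on the reacting atoms remain. The two members are about the same in the charge on C4 and the charge on O7, all at the transition state. Attention goes to C1 and C2, the two carbons of the alkene. At C1, the atom bearing the varied group, the charge on C1 at the transition state of the trifluoromethyl member, -0.16 e, is more positive than that at the transition state of the trifluoroacetyl member, -0.21 e. At its neighbour, the charge on C2 at the transition state of the trifluoroacetyl member, 0.07 e, is more positive than that at the transition state of the trifluoromethyl member, 0.01 e.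

Does the charge on C2 at the transition state go along with the barrier in this pair?

In this pair the lower barrier in electronic energy above the separated molecules at ωB97M-V/def2-TZVP//B3LYP-D3(BJ)/def2-SVP in the gas phase goes with the more positive charge on C2 at the transition state.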